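In `C[C:4]1=[C:3]([N+](=O)[O-])[CH2:1][S:5](=O)(=O)[CH2:7]1>>C[C:4]([C:3]([N+](=O)[O-])=[CH2:1])=[CH2:7].O=[S:5]=O` a nitro group sits on C3 and a methyl group on C4, the two carbons of the ring double bond. Next to them stand two methylene carbons, C1 beside C3 and C7 beside C4, and between those two sits S5, a sulfonyl sulfur with its two oxygens.

As drawn, from left to right, this step is a cheletropic loss of sulfur dioxide from a 3-sulfolene to a diene.

What does the ring hold? The reactant is a five-membered ring of four carbons and one sulfur. Going round it, S5 is bonded to C1, C1 to C3, C3 to C4 by the double bond, C4 to C7, and C7 back to S5. Neither C3 nor C4 carries a hydrogen, while C1 and C7 carry two each. The two methylene carbons differ in their neighbours: C1 is bonded to the carbon with the nitro group, C7 to the carbon with the methyl group.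

Which bonds break? Two bonds break, C1-S5 and C7-S5. They are the two bonds that tie sulfur to the ring, and S5 departs with both oxygens as `O=S=O`. One molecule enters, two leave.

What is new in the carbon chain? The ring is open, and the four ring carbons with their methyl and nitro groups make up `[CH2:7]=[C:4](C)[C:3](=[CH2:1])[N+](=O)[O-]`. C1-C3 rises to a double bond. C4-C7 rises to a double bond. C3-C4 drops to a single bond. C1 and C7 are now methylene ends, each with its two hydrogens, and the two new double bonds meet at the single bond between C3 and C4, where the nitro group and the methyl group remain.

Counted from the reactant at its lowest located minimum; in this class one molecule passes through the saddle point; all at B3LYP-D3(BJ)/def2-SVP, geometries and harmonic frequencies too, as an ideal gas at 298.15 K and 1 atm. Added here are the changes in zero-point energy and thermal enthalpy and the entropy term, which is minus the temperature times the change in entropy. The barrier goes from 21.0 kcal/mol in electronic energy to 18.9 kcal/mol in free energy: by -2.1 kcal/mol. One molecule keeps its translation and nearly all its rotation: the entropy term alone comes to -0.5 kcal/mol. In the 488 reactions counted for this class the median correction is -2.6 kcal/mol, four in five from -3.3 kcal/mol to -1.8 kcal/mol; here it lies inside that range. For a further reaction of the class: its electronic barrier less 2.6 kcal/mol, margin 0.8 kcal/mol: enough in at least four of five counted reactions. What the median correction gives here, 18.4 kcal/mol, misses the computed 18.9 kcal/mol by 0.5 kcal/mol: inside the margin. B3LYP-D3(BJ)/def2-SVP puts this step's electronic barrier too low: on the same geometries ωB97M-V/def2-TZVP gives 35.0 kcal/mol.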